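`C[CH:7](C)[CH:9](O)[CH2:6][O:5]O`

On the left of the drawing, C9 carries a hydroxyl group and also the isopropyl group, attached through its carbon C7. Next door, C6 is a methylene carbon that carries the hydroperoxy group through O5. On the right those two groups have swapped carbons: C7 sits on C6, and O5 sits on C9 beside the hydroxyl group. The reaction as drawn is `C[CH:7](C)[CH:9](O)[CH2:6][O:5]O>>C[CH:7](C)[CH2:6][CH:9](O)[O:5]O`. C7-C6 forms and C9-O5 forms; C9-C7 breaks and C6-O5 breaks. The reacting atoms form a ring of four atoms at the transition state.

The forecaster reasoned that both migrating atoms would have to pass through a bridge in which each is only partly bonded. It concluded that the exchange should be costly. The forecaster expected the hydroxyl group on C9 to stabilise positive character there. It reasoned that C7 would slide from C9 toward C6 while C6-O5 would loosen. That would leave the cationic character on C9. O5 would then swing across to C9 in a later phase. So the forecaster expected C7-C6 to form ahead of C9-O5. The transition state should sit midway between the two ends. The oxygen closure should come on the descent, so the forecaster expected a path in two stages.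

Now to the calculated path. Unless something else is named, an energy here is an electronic energy at B3LYP-D3(BJ)/def2-SVP in the gas phase, and a barrier is counted from the minimum at the reactant end of the path. The bond orders are of Wiberg's kind, in the IAO basis. Watch C9-C7 and C6-O5 on the climb. 27% into the stretch of the path in which the bonds change, the electronic energy at B3LYP-D3(BJ)/def2-SVP in the gas phase stands at 76.2 kcal/mol above the minimum at the reactant end of the path; C7-C6 is 2.29 Å long (bond order 0.13), C9-O5 is 2.42 Å long (0.04), C9-C7 is 2.15 Å long (0.58), C6-O5 is 1.82 Å long (0.63).

Where does the transition state lie? The transition state lies at 43% of the stretch of the path in which the bonds change. The blind forecast that the transition state would be central holds: the four forming and breaking bonds have made 50% of their change in bond order at the transition state, on average: by that measure (under 40% early, over 60% late) it is central; where it lies on the way, in per cent of the stretch, is another measure.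

How high is that saddle point? The calculation gives a barrier of 98.2 kcal/mol in electronic energy above the minimum at the reactant end of the path at ωB97M-V/def2-TZVP//B3LYP-D3(BJ)/def2-SVP in the gas phase. The path itself has a barrier of 93.0 kcal/mol in electronic energy above the minimum at the reactant end of the path at B3LYP-D3(BJ)/def2-SVP in the gas phase. The blind forecast of 55.0 kcal/mol for the barrier in electronic energy above the minimum at the reactant end of the path at B3LYP-D3(BJ)/def2-SVP in the gas phase came out 38.0 kcal/mol too low.

Do the bonds change together or one after the other? Along the path C6-O5 changes before C9-O5. In numbers, C6-O5 is half changed at 33% of the stretch of the path in which the bonds change, and C9-O5 is half changed at 63% of that stretch. On the pair C7-C6 and C9-O5, the blind forecast that C7-C6 would change before C9-O5 along the path has the numbers leaning in its favour: the bond orders put C7-C6 ahead, though the lead is not wide enough on every measure for a firm call. The forecast that the path would run in two stages does not hold: the path runs in one stage.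

Back on the path, C7-C6 and C9-O5 are the bonds to read now. 75% into the stretch of the path in which the bonds change, the electronic energy at B3LYP-D3(BJ)/def2-SVP in the gas phase stands at 48.0 kcal/mol above the minimum at the reactant end of the path; C7-C6 is 1.68 Å long (bond order 0.91), C9-O5 is 2.11 Å long (0.56), C9-C7 is 2.47 Å long (0.02), C6-O5 is 2.39 Å long (0.02). The point at 75% of that stretch is not the path's end: its energy stands 51.1 kcal/mol above the minimum at the product end of the path. The step has a reaction energy in electronic energy between the minima at the two ends of the path at B3LYP-D3(BJ)/def2-SVP in the gas phase that comes to -3.1 kcal/mol.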